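`C1C[N+:1]([O-:9])=[CH:4]C1.C[C:8](CO)=[CH2:7]>>C[C@@:8]1(CO)[C@@H:4]2CCC[N:1]2[O:9][CH2:7]1`

`C1C[N+:1]([O-:9])=[CH:4]C1.C[C:8](C(F)(F)F)=[CH2:7]>>C[C@:8]1(C(F)(F)F)[C@H:4]2CCC[N:1]2[O:9][CH2:7]1`

Each of the two reactions drawn here, read from left to right, is a 1,3-dipolar cycloaddition of a nitrone to an alkene.

One swap separates the two drawings: the hydroxymethyl member has a hydroxymethyl group on C8, and the trifluoromethyl member has a trifluoromethyl group there. Everything else in the starting materials is shared. Note to self: C8 is a reacting atom, so the changed group sits right on an atom that gains a bond. The partner in both is the same nitrone, a five-membered ring of one nitrogen and four carbons; N1 bears the positive formal charge, O9 the negative one, and N1 is double-bonded to C4. The alkene in each member has a bare methylene end, C7, double-bonded to C8, and C8 also holds a methyl group beside the changed group. Two bonds form in both reactions: C4-C8 and O9-C7. C4-N1 drops to a single bond, and C8-C7 drops to a single bond. The products are neutral bicycles: a new five-membered ring runs N1, O9, C7, C8, C4, and it shares N1 and C4 with the old nitrone ring. In each product C8 is a quaternary carbon holding the methyl group and the changed group, and C4 keeps one hydrogen.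

The barriers are given in electronic energy, in the gas phase; which barrier is the lower is said only for gaps over 1.0 kcal/mol; either member's barrier starts from the separated molecules; the energies at both levels rest on the geometries optimised at B3LYP-D3(BJ)/def2-SVP.

For the hydroxymethyl member the barrier at B3LYP-D3(BJ)/def2-SVP is 9.6 kcal/mol, for the trifluoromethyl member it is 5.2 kcal/mol: the two lie 4.4 kcal/mol apart, and the trifluoromethyl member has the lower barrier.

The hydroxymethyl member's barrier stands at 16.0 kcal/mol and the trifluoromethyl member's at 10.9 kcal/mol at ωB97M-V/def2-TZVP, a gap of 5.1 kcal/mol with the trifluoromethyl member as the lower.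

The change from B3LYP-D3(BJ)/def2-SVP to ωB97M-V/def2-TZVP moves the hydroxymethyl member's barrier by +6.4 kcal/mol and the trifluoromethyl member's by +5.7 kcal/mol; with its sign, as the trifluoromethyl member's barrier less the hydroxymethyl member's, the gap reads -4.4 kcal/mol and then -5.1 kcal/mol: a move of 0.7 kcal/mol.

Across 203 counted pairs of 275 reactions in this class, a single barrier moves by a median of 5.3 kcal/mol, the gap of a pair by a median of 0.6 kcal/mol, signs left aside; eight of ten gaps stay within 1.1 kcal/mol; 133 of the pairs have a gap that is called at B3LYP-D3(BJ)/def2-SVP: at ωB97M-V/def2-TZVP the order is kept in 106 of these, turned round in none and too close to call in 27; this pair is one of those counted.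

If a further pair of this class is in question, the gap at ωB97M-V/def2-TZVP is usually found within 1.1 kcal/mol of the gap at B3LYP-D3(BJ)/def2-SVP; the barriers themselves move at least twice as far: 5.3 kcal/mol in the median against 0.6 kcal/mol; the 1.1 kcal/mol comes from the spread of the gaps' moves and says nothing of the error of either level.

With 0.7 kcal/mol, the move of this pair's gap lies within the allowance of 1.1 kcal/mol; the trifluoromethyl member has the lower barrier at B3LYP-D3(BJ)/def2-SVP and at ωB97M-V/def2-TZVP alike: the order holds.

How often such an estimate holds was counted on some computed cases of the class; for further cases it may hold less often.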